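`FC(F)(F)[C:5](=[N+:8]=[N-:1])/[CH:2]=[N:7]/c1ccoc1`

The diazo carbon C5 carries a trifluoromethyl group and is bonded to C2, the imine carbon, which bears one hydrogen. C2 is doubly bonded to N7, and N7 carries a furan ring. In the diazo unit, N8 is bonded to C5 and has the formal positive charge, and N1 is the terminal nitrogen with the formal negative charge. Two chains leave C5, one through C2 to N7, the other through N8 to N1, and N7 and N1 are their ends. The step as drawn is `FC(F)(F)[C:5](=[N+:8]=[N-:1])/[CH:2]=[N:7]/c1ccoc1>>FC(F)(F)[c:5]1[n:8][n:1][n:7](-c2ccoc2)[cH:2]1`. As drawn, from left to right, this step is a ring closure of an alpha-diazoimine to a 1,2,3-triazole. The one bond drawn as new is N7-N1, and it closes a five-membered ring of C5, N8, N1, N7 and C2 in the product. As the product is drawn, C2-C5 gains double-bond character, and N7-C2 and C5-N8 each drop to a single bond.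

The saddle point of this closure and the minima on both sides were optimised at B3LYP-D3(BJ)/def2-SVP in the gas phase, and every other level here is a single point on those structures. How high is the barrier at each level? What reaction energy does each level give? How far does each barrier stand from the value at the geometry's own level? Unless something else is named, an energy here is an electronic energy at B3LYP-D3(BJ)/def2-SVP in the gas phase and a barrier is counted from the minimum at the reactant end of the path.

The geometry's own level gives a 6.5 kcal/mol barrier in electronic energy above the minimum at the reactant end of the path at B3LYP-D3(BJ)/def2-SVP in the gas phase. The dispersion-free form of that level, as a single point, comes to a 7.1 kcal/mol barrier in electronic energy above the minimum at the reactant end of the path at B3LYP/def2-SVP//B3LYP-D3(BJ)/def2-SVP in the gas phase. The next level returns a 10.8 kcal/mol barrier in electronic energy above the minimum at the reactant end of the path at M06-2X/6-311+G(d,p)//B3LYP-D3(BJ)/def2-SVP in the gas phase, and its partner with the other basis set returns an 11.3 kcal/mol barrier in electronic energy above the minimum at the reactant end of the path at M06-2X/def2-TZVP//B3LYP-D3(BJ)/def2-SVP in the gas phase. A further functional with the same two basis sets gives an 8.8 kcal/mol barrier in electronic energy above the minimum at the reactant end of the path at ωB97X-D/6-311+G(d,p)//B3LYP-D3(BJ)/def2-SVP in the gas phase and a 9.3 kcal/mol barrier in electronic energy above the minimum at the reactant end of the path at ωB97X-D/def2-TZVP//B3LYP-D3(BJ)/def2-SVP in the gas phase.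

Now the reaction energies, in the same order of levels. The geometry's own level gives a reaction energy of -18.1 kcal/mol in electronic energy between the minima at the two ends of the path at B3LYP-D3(BJ)/def2-SVP in the gas phase, and its dispersion-free form gives a reaction energy of -17.5 kcal/mol in electronic energy between the minima at the two ends of the path at B3LYP/def2-SVP//B3LYP-D3(BJ)/def2-SVP in the gas phase. The next pair of levels returns a reaction energy of -20.6 kcal/mol in electronic energy between the minima at the two ends of the path at M06-2X/6-311+G(d,p)//B3LYP-D3(BJ)/def2-SVP in the gas phase and a reaction energy of -20.7 kcal/mol in electronic energy between the minima at the two ends of the path at M06-2X/def2-TZVP//B3LYP-D3(BJ)/def2-SVP in the gas phase. The last pair returns a reaction energy of -22.1 kcal/mol in electronic energy between the minima at the two ends of the path at ωB97X-D/6-311+G(d,p)//B3LYP-D3(BJ)/def2-SVP in the gas phase and a reaction energy of -22.2 kcal/mol in electronic energy between the minima at the two ends of the path at ωB97X-D/def2-TZVP//B3LYP-D3(BJ)/def2-SVP in the gas phase.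

Each barrier can now be set against the geometry's own level. At B3LYP-D3(BJ)/def2-SVP, in electronic energy, the D3(BJ) dispersion term moves the barrier, counted from the minimum at the reactant end of the path, by 0.6 kcal/mol: the two values count as about the same. For the next level, going from B3LYP-D3(BJ)/def2-SVP to M06-2X/6-311+G(d,p)//B3LYP-D3(BJ)/def2-SVP, in electronic energy in the gas phase, raises the barrier, counted from the minimum at the reactant end of the path, by 4.3 kcal/mol. With its partner in the other basis set, going from B3LYP-D3(BJ)/def2-SVP to M06-2X/def2-TZVP//B3LYP-D3(BJ)/def2-SVP, in electronic energy in the gas phase, raises the barrier, counted from the minimum at the reactant end of the path, by 4.8 kcal/mol. Turning to the last functional, going from B3LYP-D3(BJ)/def2-SVP to ωB97X-D/6-311+G(d,p)//B3LYP-D3(BJ)/def2-SVP, in electronic energy in the gas phase, raises the barrier, counted from the minimum at the reactant end of the path, by 2.3 kcal/mol. In its second basis set, going from B3LYP-D3(BJ)/def2-SVP to ωB97X-D/def2-TZVP//B3LYP-D3(BJ)/def2-SVP, in electronic energy in the gas phase, raises the barrier, counted from the minimum at the reactant end of the path, by 2.8 kcal/mol.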